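The forecaster could see the structures, the bonds that change, the level and the medium, but it could see no number of the calculation. The step as drawn is `Clc1ccc([CH:4]=[N+:1]=[N-:3])cc1.CC[C:5]#[CH:9]>>CC[C:5]1=[CH:9][C@H:4](c2ccc(Cl)cc2)[N:1]=[N:3]1`. As drawn, from left to right, this step is a 1,3-dipolar cycloaddition of a diazo compound to an alkyne. Partner A is `[N-:3]=[N+:1]=[CH:4]c1ccc(Cl)cc1`, which bears N1, N3 and C4, and partner B is `[CH:9]#[C:5]CC`, which bears C5 and C9. C4 bears the para-chlorophenyl group and a hydrogen, C5 bears the ethyl group, and C9 bears a hydrogen. In the product C4 is joined to C9 and N3 to C5, so a ring of five atoms closes. C4-N1 drops to a single bond, and C9-C5 goes from triple to double as drawn.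

What should the barrier be? The forecaster reasoned that the chlorophenyl group would stabilise the dipole and that the ethyl group would mildly retard the addition. It judged the pairing electronically moderate. The forecaster reasoned that forming two sigma bonds from a linear dipole and a linear alkyne would cost considerable distortion energy. It expected a climb from the complex somewhat above what an electron-poor alkyne would give.

What should the forming bonds look like at the saddle point? The forecaster reasoned that the diazo carbon C4 would be the nucleophilic end of the dipole. It reasoned that C9 would carry the larger orbital coefficient of the alkyne. The forecaster expected C4-C9 to be the shorter of the two forming bonds at the transition state. It concluded that the transition state would be early because both forming bonds would still be long and the alkyne only partly bent.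

Each of these claims needs its own test, and the energies need a stated basis. The setting, unless another is named: electronic energy with zero-point energy, PBE0-D3(BJ)/def2-TZVP//B3LYP-D3(BJ)/def2-SVP, the gas phase, with a barrier measured from the complex of the two partners. Is the path one climb or several? The path runs in one stage.

What does it cost to bring each partner to its shape at the saddle point? The electronic distortion energy of partner B at B3LYP-D3(BJ)/def2-SVP in the gas phase, 8.6 kcal/mol, is smaller than that of partner A, 18.2 kcal/mol. The 18.2 kcal/mol of electronic energy to distort partner A, the 8.6 kcal/mol of electronic energy to distort partner B and the electronic interaction energy of -13.3 kcal/mol between them add up to the barrier of 13.5 kcal/mol in electronic energy above the separated molecules at B3LYP-D3(BJ)/def2-SVP in the gas phase. Counted from the complex, how high is the climb? The calculation arrives at a barrier of 18.5 kcal/mol at PBE0-D3(BJ)/def2-TZVP//B3LYP-D3(BJ)/def2-SVP in the gas phase, in electronic energy with zero-point energy, above the complex of the two partners. The blind forecast of 14.5 kcal/mol for the barrier in electronic energy with zero-point energy above the complex of the two partners at PBE0-D3(BJ)/def2-TZVP//B3LYP-D3(BJ)/def2-SVP in the gas phase turned out 4.0 kcal/mol too low. The path then closes the ring with a -47.4 kcal/mol reaction energy at PBE0-D3(BJ)/def2-TZVP//B3LYP-D3(BJ)/def2-SVP in the gas phase, in electronic energy with zero-point energy, between the minima at the two ends of the path.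

How long are the forming bonds at the saddle point? The optimised structure has C4-C9 measuring 2.23 Å at the transition state. The forecast of 2.22 Å for C4-C9 turned out 0.01 Å too short, which counts as a hit. On the nitrogen side the calculation has N3-C5 measuring 2.30 Å. The forecast of 2.52 Å for N3-C5 turned out 0.22 Å too long.

A length means little without its end point, so what do the finished bonds measure? The ring has C4-C9 measuring 1.50 Å at the product end of the path and N3-C5 measuring 1.44 Å.

Lengths alone leave open how far the bonding has changed, and that needs a definition. By bond order is meant the Wiberg bond order in the IAO basis, by charge the IAO charge, at B3LYP-D3(BJ)/def2-SVP. The bond order of C4-C9 at the transition state, 0.30, and that of N3-C5, 0.25, are about the same. C4-C9 has made 30% of its change in bond order at the transition state, and N3-C5 has made 24% of its change in bond order. On average the two forming bonds stand at 27% of their change in bond order, with a synchronicity of 0.89 at the transition state. And the bonds already present in the partners? The saddle point has a bond order of 1.26 for C4-N1 at the transition state, a bond order of 2.55 for C9-C5 and a bond order of 2.27 for N3-N1.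

Where on the path, then, does the saddle point stand? The blind forecast that the transition state would be early holds: the saddle point is early.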